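`C[C:7](C(=[OH+])/[CH:4]=[CH:1]/Cl)=[CH2:6]`

Look at what sits at the labelled atoms, all of you: a chlorine on C1, a methylene end at C6, a methyl group on C7, and, between C4 and C7, a carbon that carries the protonated carbonyl oxygen. Here is the reaction as drawn: `C[C:7](C(=[OH+])/[CH:4]=[CH:1]/Cl)=[CH2:6]>>C[C+:7]1C(O)=[CH:4][C@H:1](Cl)[CH2:6]1`. As drawn, from left to right, this step is a Nazarov cyclisation.

What is the reactant? You are looking at an open-chain cation with a backbone of five carbons, and its formal positive charge stands on the oxygen. The carbonyl carbon has a carbon-carbon double bond on each side of it: one runs from C7 to C6, the other from C4 to C1. C1 carries its chlorine and one hydrogen, C4 carries one hydrogen, C6 carries two, and C7 carries the methyl group and no hydrogen.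

Which bonds change? One bond forms, C6-C1, and it joins the two ends of the backbone. C6-C7 drops to a single bond. C4-C1 drops to a single bond as well.

And what is new in the product? You now have a five-membered ring made only of carbon atoms. C7 bears the formal positive charge beside its methyl group. The oxygen has become a neutral hydroxyl group, and the carbon holding it is now double-bonded to C4. C1 keeps its chlorine and its hydrogen and is a stereocentre, drawn with one configuration.

Barriers from the reactant at its lowest located minimum, in electronic energy, in the gas phase, on geometries optimised at B3LYP-D3(BJ)/def2-SVP. Between B3LYP/def2-SVP and B3LYP-D3(BJ)/def2-SVP this step's barrier moves by -1.4 kcal/mol: from 20.0 kcal/mol to 18.6 kcal/mol. In its class, 130 steps computed alike, the same change comes to -1.5 kcal/mol in the median and to between -2.3 kcal/mol and -0.6 kcal/mol in eight of ten: this step lies inside that span. In eight of ten or more of these steps the class's median, added to the barrier at B3LYP/def2-SVP, gave the barrier at B3LYP-D3(BJ)/def2-SVP to within 0.9 kcal/mol: on a next step of the class computed alike allow for that much. For this step the sum is 18.5 kcal/mol and the barrier at B3LYP-D3(BJ)/def2-SVP 18.6 kcal/mol: 0.1 kcal/mol apart, within the allowance; without the median added the miss is 1.4 kcal/mol; this step is one of the 130 steps counted.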